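`N#C[c:7]1[cH:9][cH:6]o[cH:2]1.C[N:4]=[O:5]>>C[N:4]1[C@@H:6]2O[C@@H:2]([C:7](C#N)=[CH:9]2)[O:5]1`

`CO[c:7]1[cH:9][cH:6]o[cH:2]1.C[N:4]=[O:5]>>CO[C:7]1=[CH:9][C@H:6]2O[C@@H:2]1[O:5][N:4]2C`

The pair shown is made of two reactions of a single class: from left to right as drawn, a hetero-Diels-Alder reaction of a diene with a heterodienophile each time.

The one change between the two structures is the group on C7: a cyano group in the cyano member, a methoxy group in the methoxy member. On the left-hand side of each reaction stand two molecules, a furan carrying that group and nitrosomethane. On the right-hand side stands one bridged bicyclic molecule. Reading across, two new single bonds appear, C6-N4 and C2-O5, and the nitroso unit now spans the two ring carbons next to the furan oxygen. No bond is broken outright in the drawing. The N4-O5 bond drops to a single bond, C6-C9 and C7-C2 each drop to a single bond, and C9-C7 rises to a double bond. The changed group sits on C7 on both sides. On the left C7 is a furan ring carbon, and on the right it is a carbon of the C9-C7 double bond. C7 is itself an atom whose bonds change. It stands next to C2, where the new oxygen bond forms, and C9 lies between it and C6, where the new nitrogen bond forms.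

Reactants and products keep the structures optimised at B3LYP-D3(BJ)/def2-SVP, at whichever level their energy is computed; a difference of 1.0 kcal/mol or less is too close to call; above that, the lower reaction energy is the more negative or less positive one; either member's reaction energy is a difference between the separate, relaxed molecules of the two sides: right-hand side less left-hand side; gas phase and electronic energy are common to the four reaction energies.

At M06-2X/def2-TZVP, -5.4 kcal/mol is computed as the reaction energy of the cyano member, -12.1 kcal/mol as that of the methoxy member, so that the methoxy member lies 6.7 kcal/mol lower.

At ωB97M-V/def2-TZVP the cyano member shows a reaction energy of -5.9 kcal/mol, the methoxy member one of -12.7 kcal/mol; the difference comes to 6.8 kcal/mol, and the lower value belongs to the methoxy member.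

Run the methoxy member's reaction forwards and the cyano member's backwards, on paper: the energy of that exchange is the methoxy member's reaction energy less the cyano member's.

Between M06-2X/def2-TZVP and ωB97M-V/def2-TZVP the shifts in reaction energy are -0.5 kcal/mol for the cyano member, -0.6 kcal/mol for the methoxy member; the difference reads -6.7 kcal/mol at M06-2X/def2-TZVP and -6.8 kcal/mol at ωB97M-V/def2-TZVP and so changes by 0.1 kcal/mol.

Within the class (527 counted pairs from 530 reactions), a pair's difference changes by a median of 0.2 kcal/mol, against 0.7 kcal/mol for a reaction energy alone, both as sizes; in eight pairs out of ten the change is 0.5 kcal/mol or less; ranking is possible at M06-2X/def2-TZVP for 373 pairs: at ωB97M-V/def2-TZVP the ranking comes out the same in 354, opposite in none, too close to call in 19; that count includes this pair.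

In the case of one more pair from this class, the difference at ωB97M-V/def2-TZVP can be put equal to the one at M06-2X/def2-TZVP, a rule that is off by 0.5 kcal/mol or less eight times out of ten; the lower member stays the lower in 354 of 373 pairs that can be ranked; the 0.2 kcal/mol of a difference compares with 0.7 kcal/mol for a reaction energy on its own: at least double; the accuracy of either level is not what these counts test.

In this pair the difference changes by 0.1 kcal/mol, within the rule's 0.5 kcal/mol; the ranking is the same both times: the methoxy member lies lower at M06-2X/def2-TZVP and at ωB97M-V/def2-TZVP.

How often such an estimate holds was counted on some computed cases of the class; for further cases it may hold less often.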